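`O=[N+]([O-])[C:9]1=[C:1](C(F)(F)F)[O:6][C:3](=[O:4])[C:2]1=[O:10]`

Bonds that have to break: O6-C3 and C3-C2, the two ring bonds at C3, in `O=[N+]([O-])[C:9]1=[C:1](C(F)(F)F)[O:6][C:3](=[O:4])[C:2]1=[O:10]>>[O+:4]#[C-:3].O=[N+]([O-])[C:9]([C:1](C(F)(F)F)=[O:6])=[C:2]=[O:10]`. As drawn, from left to right, this step is a loss of carbon monoxide from a furan-2,3-dione to an alpha-oxoketene.

Notes on the reactant. It is one neutral molecule with a single five-membered ring, running C9, C1, O6, C3, C2 and back to C9: four carbons and one oxygen. C9 and C1 share the one carbon-carbon double bond of the ring. C9 carries the nitro group, drawn with a positive nitrogen and a negative oxygen. C1 carries the trifluoromethyl group and is bonded to the ring oxygen O6. C3 is bonded to O6 and C2, and bears O4 as a carbonyl oxygen outside the ring. C2 bears O10 as another carbonyl oxygen and is bonded to C9, so the two carbonyl carbons are neighbours in the ring.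

Now the changes. O6-C3 breaks and C3-C2 breaks, so the ring opens and C3 with O4 is a separate molecule. Nothing forms between atoms that were unbonded; everything else is a change of order along bonds already present. The nitro group and the trifluoromethyl group take part in none of these changes. O6-C1 rises to a double bond, so C1 is now a carbonyl carbon with the trifluoromethyl group on it. C9-C1 drops to a single bond and C2-C9 rises to a double bond. The open-chain product `[O:10]=[C:2]=[C:9]([C:1](=[O:6])C(F)(F)F)[N+](=O)[O-]` has C2 doubly bonded to both C9 and O10, and C9 bears the nitro group and C1. The double bond from C2 to O10 is drawn the same on both sides of the arrow. C3-O4 rises from a double to a triple bond in `[C-:3]#[O+:4]`, drawn with a negative C3 and a positive O4.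

In this class one molecule passes through the saddle point; level, geometries and harmonic frequencies: B3LYP-D3(BJ)/def2-SVP; an ideal gas, 298.15 K, 1 atm; barriers count from the reactant at its lowest located minimum. A Gibbs free energy of activation adds to the electronic barrier the changes in zero-point energy, thermal enthalpy and, times minus the temperature, entropy. This reaction's barrier: 22.5 kcal/mol in electronic energy, 19.3 kcal/mol in free energy; the correction is -3.2 kcal/mol. The entropy term alone comes to -1.3 kcal/mol: a single molecule keeps its translation and nearly all its rotation on the way to the saddle point. 313 reactions counted for the class: a median correction of -4.0 kcal/mol, four in five between -4.5 kcal/mol and -3.2 kcal/mol; here it lies at the upper end of that range. What to try on a further reaction of the class: take off 4.0 kcal/mol, allow a margin of 0.8 kcal/mol; at least four cases in five stayed inside that. Here: 18.5 kcal/mol with the median correction, 19.3 kcal/mol by the calculation: 0.8 kcal/mol apart, inside the margin.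

How often such an estimate holds was counted on some computed cases of the class; for further cases it may hold less often.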